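`CC(C)C[C@@:8]1(C)[CH:9]=[CH:1][CH2:4][S:5]1(=O)=O>>CC(C)C/[C:8](C)=[CH:9]/[CH:1]=[CH2:4].O=[S:5]=O`

`COC[C@:8]1(C)[CH:9]=[CH:1][CH2:4][S:5]1(=O)=O>>COC/[C:8](C)=[CH:9]/[CH:1]=[CH2:4].O=[S:5]=O`

Taken from left to right as drawn, each of the two reactions is a cheletropic loss of sulfur dioxide from a 3-sulfolene to a diene.

A single change separates the two structures: the isobutyl member has an isobutyl group on C8 where the methoxymethyl member has a methoxymethyl group. Both groups are bonded to C8 through a methylene carbon; beyond it, the isobutyl group has a carbon bearing two methyl groups, and the methoxymethyl group has an oxygen bearing one methyl group. The left-hand side of each reaction is one molecule, a five-membered ring with a sulfur atom carrying two oxygens. The ring atoms are S5, C8, C9, C1 and C4, in that order, with a double bond between C9 and C1. The right-hand side of each reaction is two molecules: an open-chain diene and sulfur dioxide. In both members the C8-S5 bond and the C4-S5 bond break, and S5 with its two oxygens is the sulfur dioxide. C8-C9 rises to a double bond, C1-C4 rises to a double bond, and C9-C1 drops to a single bond. The changed group is bonded directly to C8 on both sides: on the left to a ring carbon that holds S5, on the right to the carbon at one end of the diene, in its C8-C9 double bond.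

Neither kind of energy has structures of its own: structures and harmonic frequencies are those of B3LYP-D3(BJ)/def2-SVP; one definition serves both members: right-hand side less left-hand side, taken between the separate, relaxed molecules of the two sides; lower means further towards the negative; at 1.0 kcal/mol or less apart, two reaction energies are too close to call; the four reaction energies are computed at B3LYP-D3(BJ)/def2-SVP for the gas phase; free energy is meant at 298.15 K, with each molecule as an ideal gas at 1 atm; where one molecule becomes two, vibration is traded for the free motion of a further molecule, and the entropy so gained puts the reaction energy in free energy below the electronic one.

The reaction energies in electronic energy are 9.6 kcal/mol (the isobutyl member) and 10.3 kcal/mol (the methoxymethyl member); neither is named as the lower, since 0.7 kcal/mol is too close to call.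

The isobutyl member has a reaction energy of -8.9 kcal/mol in free energy, the methoxymethyl member one of -7.3 kcal/mol; the two differ by 1.6 kcal/mol, with the isobutyl member the lower.

The methoxymethyl member's reaction energy less the isobutyl member's equals the energy of an exchange on paper, in which the methoxymethyl member's reaction runs forwards and the isobutyl member's backwards.

The isobutyl member's reaction energy shifts by -18.5 kcal/mol between electronic energy and free energy; the methoxymethyl member's shifts by -17.6 kcal/mol; the difference was +0.7 kcal/mol and becomes +1.6 kcal/mol: a change of 0.9 kcal/mol.

For this class the count runs over 365 pairs, which draw on 285 reactions: 0.4 kcal/mol is the median size of a difference's change, 16.4 kcal/mol that of a reaction energy's shift; in eight pairs out of ten the change is 0.8 kcal/mol or less; of 269 pairs with a lower member in electronic energy, that member is still the lower in free energy in 248, the other one in none, and the call is too close in 21; the pairs counted for the class include this pair.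

In the case of one more pair from this class, take the difference as it stands in electronic energy and use that value in free energy: eight pairs out of ten stay within 0.8 kcal/mol; the ranking is kept in 248 of 269 ranked pairs; one reaction energy alone shifts by 16.4 kcal/mol in the median, at least double the 0.4 kcal/mol of a difference; the 0.8 kcal/mol reflects how the differences scatter, not how accurate the harmonic treatment is.

For this pair the rule is off by 0.9 kcal/mol, a miss outside the 0.8 kcal/mol that covers eight pairs in ten; no ranking can be given in electronic energy; in free energy the isobutyl member is the lower.

How often such an estimate holds was counted on some computed cases of the class; for further cases it may hold less often.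

The electronic reaction energies are better taken from ωB97M-V/def2-TZVP, which on the same geometries gives +15.9 kcal/mol for the isobutyl member and +17.7 kcal/mol for the methoxymethyl member. By those values the isobutyl member has the lower reaction energy.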